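How high is the barrier for this step, and how far have its bonds come at the transition state?

Let us take it slowly, beginning with what a forecaster could see. It saw the structures, the bonds that change, the level and the medium. It saw no number of the calculation, so every energy and every length was closed to it. The reaction as drawn is `[CH:3]#[N+:7][CH2-:4].CC(C)O[C:9]1=[CH:2]CCC1>>CC(C)O[C@@:9]12CCC[C@@H:2]1[CH:3]=[N:7][CH2:4]2`. As drawn, from left to right, this step is a 1,3-dipolar cycloaddition of a nitrile ylide to an alkene. Partner A is `[CH:3]#[N+:7][CH2-:4]`, which bears C3, C4 and N7, and partner B is `CC(C)O[C:9]1=[CH:2]CCC1`, which bears C2 and C9.

Read the structures atom by atom. C3 is the methine end of partner A and C4 is its methylene end, with N7 between them. Partner B is a five-membered carbon ring with a double bond between C2 and C9. C9 carries the isopropoxy group through its oxygen, and C2 carries a hydrogen. Two bonds form, C3-C2 and C4-C9, while C2-C9 drops to a single bond and C3-N7 drops from a triple to a double bond. The product as drawn holds two five-membered rings that share one bond, the old carbon ring and a new ring with nitrogen in it.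

Now the forecaster's reasoning. The forecaster judged partner A to be a strongly nucleophilic dipole. The forecaster judged partner B to be electron-rich as well. The forecaster reasoned that orbital matching between two such partners would be only moderate. It expected the intrinsic reactivity of a nitrile ylide to keep the barrier in check. It guessed one figure for that barrier above the complex of the partners.

The two new bonds were expected to differ. The forecaster reasoned that C9 would become a quaternary centre carrying the isopropoxy group and the ring. It expected C4 to reach that centre with more difficulty than C3 would reach C2. It guessed a length for each forming bond at the transition state, with C3-C2 the shorter of the pair.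

The position of the transition state was the last question. The forecaster reasoned that trading a high-energy dipole and a pi bond for two sigma bonds would be strongly exothermic. It concluded that the transition state would lie early.

Now to the calculation, with one convention first. Unless something else is named, barriers are counted from the complex of the two partners and given in electronic energy, in the gas phase, at ωB97M-V/def2-TZVP//B3LYP-D3(BJ)/def2-SVP.

The frontier orbitals of the two partners open the account. Partner A has the HOMO of partner A at -5.8 eV at B3LYP-D3(BJ)/def2-SVP, and partner B has the HOMO of partner B at -5.7 eV at B3LYP-D3(BJ)/def2-SVP. Their empty counterparts are the LUMO of partner A at -0.5 eV at B3LYP-D3(BJ)/def2-SVP and the LUMO of partner B at 1.1 eV at B3LYP-D3(BJ)/def2-SVP. The gap from the HOMO of partner A to the LUMO of partner B at B3LYP-D3(BJ)/def2-SVP, 6.9 eV, is larger than the gap from the HOMO of partner B to the LUMO of partner A at B3LYP-D3(BJ)/def2-SVP, 5.2 eV.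

Next comes the price of reshaping the two molecules for the saddle point. The electronic distortion energy of partner B at B3LYP-D3(BJ)/def2-SVP in the gas phase, 7.3 kcal/mol, is smaller than that of partner A, 15.5 kcal/mol. Against that cost stands an electronic interaction energy of -12.3 kcal/mol between the two distorted partners at the transition state at B3LYP-D3(BJ)/def2-SVP in the gas phase.

Then the climb itself. The saddle point stands at a 10.6 kcal/mol barrier in electronic energy above the separated molecules at B3LYP-D3(BJ)/def2-SVP in the gas phase. The climb comes out as an 18.8 kcal/mol barrier in electronic energy above the complex of the two partners at ωB97M-V/def2-TZVP//B3LYP-D3(BJ)/def2-SVP in the gas phase. The blind forecast of 14.0 kcal/mol for the barrier in electronic energy above the complex of the two partners at ωB97M-V/def2-TZVP//B3LYP-D3(BJ)/def2-SVP in the gas phase proved 4.8 kcal/mol too low.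

Turn to the geometry of that saddle point. The optimised structure has C3-C2 at 2.38 Å at the transition state. The forecast of 2.20 Å for C3-C2 proved 0.18 Å too short. The other new bond comes with C4-C9 at 2.40 Å. The forecast of 2.60 Å for C4-C9 proved 0.20 Å too long. For scale, the finished ring holds C3-C2 at 1.51 Å at the product end of the path and C4-C9 at 1.56 Å.

Now for the bonds themselves: the bond orders are of Wiberg's kind, in the IAO basis, at B3LYP-D3(BJ)/def2-SVP. The saddle point carries a bond order of 0.27 for C3-C2 at the transition state and a bond order of 0.26 for C4-C9. The two bonds already present in the partners stand at a bond order of 1.52 for C2-C9 and a bond order of 1.41 for N7-C4. Along the path C4-C9 and C3-C2 change together, and the saddle point has a synchronicity of 0.99 at the transition state. The two forming bonds have made 27% of their change in bond order on average at the transition state. The blind forecast that the transition state would be early holds: the saddle point is early.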